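One bond has to be made and one broken in `C[B:7](C)[C@@H:5]1[CH:4]=[CH:1][C:6](c2cccc(Cl)c2)=[CH:3]1>>C[B:7](C)[C@H:4]1[CH:5]=[CH:3][C:6](c2cccc(Cl)c2)=[CH:1]1`. B7-C4 forms. B7-C5 breaks. The drawing shows a five-membered carbon ring in which C5 carries a hydrogen and the boron atom B7, itself bearing two methyl groups. Going round the ring from C5, the atoms run C4, C1, C6 and C3, and the chlorophenyl group stands on C6. C5 has two ring neighbours, C4 and C3, and the boron atom ends up on C4, so it travels a single ring position. Ring bonds change as well, as drawn: C5-C3 rises to a double bond, C1-C6 rises to a double bond, C4-C1 drops to a single bond and C6-C3 drops to a single bond. The group on C6 stays where it is, and C4 and C5 each keep their hydrogen.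

As drawn, from left to right, this step is a [1,5]-sigmatropic shift of a boryl group around a cyclopentadiene ring. The two sides of this step are mirror images of one molecule, which a drawing without stereo marks does not show: the step is degenerate.

The drawing gives the connectivity and stops there; what the shift costs in energy has to come from a calculation. The geometries come from B3LYP-D3(BJ)/def2-SVP: the saddle point and the minima on both sides were optimised there, and every other level in this discussion is a single point on those geometries. How high is the barrier at the level of the optimisation? What do the other levels give for this saddle point, and how large is each difference from the geometry's own level?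

In what comes, unless something else is named, an energy here is an electronic energy at B3LYP-D3(BJ)/def2-SVP in the gas phase, and a barrier is counted from the reactant at its lowest located minimum. For this shift the calculation finds a 4.6 kcal/mol barrier in electronic energy above the reactant at its lowest located minimum at B3LYP-D3(BJ)/def2-SVP in the gas phase. One single point yields a 2.0 kcal/mol barrier in electronic energy above the reactant at its lowest located minimum at PBE0-D3(BJ)/def2-SVP//B3LYP-D3(BJ)/def2-SVP in the gas phase. A further one brings a 4.0 kcal/mol barrier in electronic energy above the reactant at its lowest located minimum at ωB97M-V/def2-TZVP//B3LYP-D3(BJ)/def2-SVP in the gas phase. The remaining one returns a 4.8 kcal/mol barrier in electronic energy above the reactant at its lowest located minimum at ωB97X-D/6-311+G(d,p)//B3LYP-D3(BJ)/def2-SVP in the gas phase.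

Now the two ends of the step. Between `CB(C)[C@@H]1C=CC(c2cccc(Cl)c2)=C1` and `CB(C)[C@H]1C=CC(c2cccc(Cl)c2)=C1` the calculation gives a reaction energy of 0.0 kcal/mol in electronic energy between the separate, relaxed molecules of the two sides at B3LYP-D3(BJ)/def2-SVP in the gas phase. One single point yields a reaction energy of 0.0 kcal/mol in electronic energy between the separate, relaxed molecules of the two sides at PBE0-D3(BJ)/def2-SVP//B3LYP-D3(BJ)/def2-SVP in the gas phase. A further one brings a reaction energy of 0.0 kcal/mol in electronic energy between the separate, relaxed molecules of the two sides at ωB97M-V/def2-TZVP//B3LYP-D3(BJ)/def2-SVP in the gas phase. The remaining one returns a reaction energy of 0.0 kcal/mol in electronic energy between the separate, relaxed molecules of the two sides at ωB97X-D/6-311+G(d,p)//B3LYP-D3(BJ)/def2-SVP in the gas phase.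

The differences in the barrier come in the order used above. Set against B3LYP-D3(BJ)/def2-SVP, PBE0-D3(BJ)/def2-SVP//B3LYP-D3(BJ)/def2-SVP lowers the barrier, counted from the reactant at its lowest located minimum, by 2.6 kcal/mol, both in electronic energy in the gas phase. For the next single point, set against B3LYP-D3(BJ)/def2-SVP, ωB97M-V/def2-TZVP//B3LYP-D3(BJ)/def2-SVP moves the barrier, counted from the reactant at its lowest located minimum, by 0.6 kcal/mol, which counts as about the same, both in electronic energy in the gas phase. And for the third, set against B3LYP-D3(BJ)/def2-SVP, ωB97X-D/6-311+G(d,p)//B3LYP-D3(BJ)/def2-SVP moves the barrier, counted from the reactant at its lowest located minimum, by 0.2 kcal/mol, which counts as about the same, both in electronic energy in the gas phase.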